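I start with what is drawn. The reactant is `C/[N:9]=[C:4](/O)[C:6](O)=[C:7](C)C`. N9 carries a methyl group and is double-bonded to C4. C4 carries a hydroxyl group and is joined to C6. C6 carries a second hydroxyl group and is double-bonded to C7. C7 carries two methyl groups. So I have a chain of four atoms: N9, C4, C6, C7.

The product is `C[N:9]1[C:7](C)(C)[C:6](O)=[C:4]1O`. The two ends of the chain are now joined. C7-N9 forms. That closes a ring of four atoms. C6-C7 drops to a single bond. C4-C6 rises to a double bond. C4-N9 drops to a single bond. Both hydroxyl groups end up on the ring's double bond. The two methyl groups on C7 end up on a ring carbon next to nitrogen.

What would one expect from this alone? The forecaster reasoned that this is a four-electron electrocyclic closure with a single bonding event and no intermediate, so the path should run in one stage. The forecaster thought that the hydroxyl groups would offer no push-pull pairing across the termini. It reasoned that an open conjugated chain traded for a small ring should leave the product above the reactant in energy, so the transition state should be late. The forecaster expected a high barrier because the closure should cost energy and the dimethyl terminus would have to rotate into the ring.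

Now I walk the path. I fix my conventions. On energies, what follows is electronic energy at B3LYP-D3(BJ)/def2-SVP in the gas phase wherever nothing else is named, with each barrier counted from the minimum at the reactant end of the path. On bonding, charges are IAO charges and bond orders are Wiberg bond orders in the IAO basis.

I watch the one bond that has to be made. Where do the two ends of the chain stand on the way up? The calculation gives a point on the climb: at 27% of the stretch of the path in which the bonds change the electronic energy at B3LYP-D3(BJ)/def2-SVP in the gas phase is 47.0 kcal/mol above the minimum at the reactant end of the path, with C7-N9 at 2.56 Å (bond order 0.14).

Next I want the top. Where on the path does it come? In the calculation the transition state comes at 61% of the stretch of the path in which the bonds change. On its position: the blind forecast that the transition state would be late does not hold: judged by how far the bond changes have come, the transition state is central.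

How high is it? The calculation gives a barrier of 60.5 kcal/mol in electronic energy above the minimum at the reactant end of the path at B3LYP-D3(BJ)/def2-SVP in the gas phase. A second energy on the same geometry gives a barrier of 62.2 kcal/mol in electronic energy above the minimum at the reactant end of the path at ωB97M-V/def2-TZVP//B3LYP-D3(BJ)/def2-SVP in the gas phase. On the height: the blind forecast of 42.0 kcal/mol for the barrier in electronic energy above the minimum at the reactant end of the path at B3LYP-D3(BJ)/def2-SVP in the gas phase came out 18.5 kcal/mol too low.

Now the far side. I look again at the distance between the ring carbon with its two methyl groups and the nitrogen. Close to the end of the bond changes the calculation gives this: at 99% of the stretch of the path in which the bonds change the electronic energy at B3LYP-D3(BJ)/def2-SVP in the gas phase is 44.0 kcal/mol above the minimum at the reactant end of the path, with C7-N9 at 1.66 Å (bond order 0.86).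

One question is left. Do the four bond changes come in a single sweep or in separate phases? On the shape of the path: the blind forecast that the path would run in one stage holds: along the path the bonds change in one stage.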